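`C[C:3](=O)[NH2:2].N/[N:9]=[CH:7]\N`

Note for later. The ring at the saddle point of this step has four atoms, N2, C3, N9 and C7, and the reaction as drawn is `C[C:3](=O)[NH2:2].N/[N:9]=[CH:7]\N>>C[C:3](=O)[N:9](N)[CH:7](N)[NH2:2]`. On the left, `C[C:3]([NH2:2])=O` has N2 bonded to the carbonyl carbon C3, and `N/[CH:7]=[N:9]\N` has a double bond between C7 and N9, with an amino group on each of those two atoms. On the right, `C[C:3](=O)[N:9](N)[CH:7](N)[NH2:2]` has N2 bonded to C7 and C3 bonded to N9, and the carbonyl group stays on C3. Going through the bonds: N2-C7 forms, C3-N9 forms, C3-N2 breaks and C7-N9 drops to a single bond. So N2 leaves C3 for C7, and N9 picks up C3 in its place.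

The saddle point and the minima on both sides were optimised at B3LYP-D3(BJ)/def2-SVP, and every other level here is a single point on those geometries. What is open: how high does this saddle point stand above the two separated molecules, and how far does that number differ from level to level? Which way does each shift go?

The level is B3LYP-D3(BJ)/def2-SVP in the gas phase and the energies are given in electronic energy, unless something else is named; a barrier is counted from the separated molecules. The shifts come first, in the order their names suggest. Set against B3LYP-D3(BJ)/def2-SVP, B3LYP/def2-SVP//B3LYP-D3(BJ)/def2-SVP raises the barrier, counted from the separated molecules, by 5.9 kcal/mol, both in electronic energy in the gas phase. Next, set against B3LYP-D3(BJ)/def2-SVP, M06-2X/def2-TZVP//B3LYP-D3(BJ)/def2-SVP raises the barrier, counted from the separated molecules, by 4.7 kcal/mol, both in electronic energy in the gas phase.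

With both shifts noted, the heights of the saddle point themselves come in the same order of levels, starting from the geometry's own. With the saddle point and the minima on both sides kept as optimised at B3LYP-D3(BJ)/def2-SVP, the barrier in electronic energy above the separated molecules in the gas phase comes to 35.1 kcal/mol at B3LYP-D3(BJ)/def2-SVP, 41.0 kcal/mol at B3LYP/def2-SVP and 39.8 kcal/mol at M06-2X/def2-TZVP.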